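`COC(=O)C[N+:9](=[CH2:1])[O-:3].FC(F)C[C:7]#[CH:2]>>COC(=O)C[N:9]1[CH2:1][C:7](CC(F)F)=[CH:2][O:3]1`

`CC[N+:9](=[CH2:1])[O-:3].FC(F)C[C:7]#[CH:2]>>CC[N:9]1[CH2:1][C:7](CC(F)F)=[CH:2][O:3]1`

Each of the two reactions drawn here, read from left to right, is a 1,3-dipolar cycloaddition of a nitrone to an alkyne.

One thing changes between the two structures: the group on N9 of the nitrone. In the (methoxycarbonyl)methyl member, N9 carries a methylene carbon bearing a methyl ester. In the ethyl member, N9 carries a plain ethyl group. The rest of the nitrone is the same in both: N9 has a positive formal charge, is double-bonded to the methylene end C1, and is single-bonded to O3, which has a negative formal charge. The alkyne partner is also the same in both. It is a terminal alkyne whose end carbon C2 carries hydrogen, while C7 carries a difluoroethyl chain.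

Two bonds form in each reaction: C1-C7 and O3-C2. C1-N9 drops to a single bond, and C7-C2 goes from a triple bond to a double bond. The changed group sits on N9, which forms no new bond but is next to both C1 and O3, the nitrone atoms that do. The products are neutral five-membered rings made up of N9, C1, C7, C2 and O3. Each keeps the difluoroethyl chain on C7 and its own group on ring atom N9.

One set of geometries, from B3LYP-D3(BJ)/def2-SVP, serves both levels; both members' barriers are counted from the separated molecules; every barrier below is an electronic energy in the gas phase; gaps of 1.0 kcal/mol or less are left uncalled.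

The (methoxycarbonyl)methyl member comes to a barrier of 3.6 kcal/mol at B3LYP-D3(BJ)/def2-SVP, the ethyl member to one of 6.9 kcal/mol: the two lie 3.3 kcal/mol apart, and the (methoxycarbonyl)methyl member has the lower barrier.

At B3LYP-D3(BJ)/def2-TZVP the calculation gives 10.3 kcal/mol for the (methoxycarbonyl)methyl member and 12.7 kcal/mol for the ethyl member: the (methoxycarbonyl)methyl member has the lower barrier, by 2.4 kcal/mol.

Between B3LYP-D3(BJ)/def2-SVP and B3LYP-D3(BJ)/def2-TZVP the two barriers move by +6.7 kcal/mol (the (methoxycarbonyl)methyl member) and +5.8 kcal/mol (the ethyl member); taken as the ethyl member's barrier less the (methoxycarbonyl)methyl member's, the gap is +3.3 kcal/mol at B3LYP-D3(BJ)/def2-SVP and +2.4 kcal/mol at B3LYP-D3(BJ)/def2-TZVP, a move of 0.9 kcal/mol.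

Across 438 counted pairs of 420 reactions in this class, barriers move by 4.9 kcal/mol in the median, gaps by 0.4 kcal/mol, each taken without its sign; in eight of ten pairs the gap moves by 0.8 kcal/mol at most; the order that is called at B3LYP-D3(BJ)/def2-SVP, in 285 pairs, stands at B3LYP-D3(BJ)/def2-TZVP in 253, is turned round in none and is too close to call in 32; the class's count takes in this pair too.

When a further pair of the class is taken up, the gap at B3LYP-D3(BJ)/def2-SVP stands for the gap at B3LYP-D3(BJ)/def2-TZVP, give or take 0.8 kcal/mol in eight cases of ten; against a gap's 0.4 kcal/mol, a barrier's own median move is 4.9 kcal/mol: twice as much or more; the 0.8 kcal/mol comes from the spread of the gaps' moves and says nothing of the error of either level.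

This pair's own move of the gap, 0.9 kcal/mol, lies beyond the 0.8 kcal/mol that covers eight cases of ten; the order of the two holds, with the (methoxycarbonyl)methyl member the lower at B3LYP-D3(BJ)/def2-SVP as at B3LYP-D3(BJ)/def2-TZVP.

How often such an estimate holds was counted on some computed cases of the class; for further cases it may hold less often.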